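`CN(C)C(=O)[C:7](=[O:3])[CH2:9][Si:2](C)(C)C`

Si2-O3 is the bond to be made and Si2-C9 the bond to be broken in `CN(C)C(=O)[C:7](=[O:3])[CH2:9][Si:2](C)(C)C>>CN(C)C(=O)[C:7]([O:3][Si:2](C)(C)C)=[CH2:9]`. The step drawn here, read from left to right, is a 1,3-shift of a silyl group from carbon to oxygen. The molecule on the left is an alpha-keto amide. Its ketone carbon C7 is double-bonded to O3 and carries two carbon substituents: the carbonyl carbon of the dimethylamide group and the methylene carbon C9. C9 bears two hydrogens and the trimethylsilyl group, bonded through Si2, whose other three bonds go to methyl groups. O3 has C7 as its only bonded partner. The molecule on the right is an isomer of the one on the left, a silyl enol ether that is also an acrylamide. Here O3 stands between C7 and Si2, and the trimethylsilyl group is a substituent on oxygen. C9 has become a terminal methylene end with two hydrogens, and its only bond to a heavy atom is the one to C7. In the same step, C7-O3 drops to a single bond and C9-C7 rises to a double bond. A reaction energy is the difference between the reactant and the product, each at its lowest located minimum; only the level of the energy changes: the geometries are those of B3LYP-D3(BJ)/def2-SVP; all energies are electronic energies in the gas phase. From B3LYP-D3(BJ)/def2-SVP to ωB97M-V/def2-TZVP this step's reaction energy goes from -7.7 kcal/mol to -10.7 kcal/mol: the reaction energy shifts by -3.0 kcal/mol. In this class, with 203 steps counted, the median shift is -1.8 kcal/mol, with eight of ten between -2.6 kcal/mol and -0.4 kcal/mol; among those counted, this step lies under that span. With a further step of this class in hand, take 1.8 kcal/mol off the value at B3LYP-D3(BJ)/def2-SVP, and the result estimates its reaction energy at ωB97M-V/def2-TZVP; the margin is 1.4 kcal/mol (how far the span above reaches from its median); it is the shift's spread that the margin measures: how near either level comes to the true value is another matter. This step by the rule: -7.7 kcal/mol less 1.8 kcal/mol comes to -9.5 kcal/mol, where ωB97M-V/def2-TZVP gives -10.7 kcal/mol; 1.2 kcal/mol apart, inside the margin; a step beyond the span's end nearer the median can still lie inside the margin, which is the span's longer side.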